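`c1ccc(-c2cccc[n:2]2)cc1.[CH2:5]1[O:8][O:9]1`

In this case the reacting nitrogen, N2, is the ring nitrogen of `c1ccc(-c2cccc[n:2]2)cc1`, and a phenyl group sits on the ring carbon next to it. N2 itself carries no substituent. The second molecule, `[CH2:5]1[O:8][O:9]1`, is a three-membered ring. Its ring atoms are the methylene carbon C5 and the two oxygens O8 and O9, and each of the three is bonded to the other two. As drawn, the two oxygens are alike; the labels single out O8 as the atom that moves to N2. The reaction as drawn is `c1ccc(-c2cccc[n:2]2)cc1.[CH2:5]1[O:8][O:9]1>>c1ccc(-c2cccc[n+:2]2[O-:8])cc1.[CH2:5]=[O:9]`. The step drawn here, read from left to right, is an oxidation of a pyridine at nitrogen to its N-oxide by a dioxirane.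

The drawing fixes the bookkeeping. N2-O8 is the new bond. O8-O9 breaks, and O8-C5 breaks as well, which leaves O8 bonded to N2 alone. O9-C5 stays in place and rises to a double bond, giving `C=O`. In `[O-:8][n+:2]1ccccc1-c1ccccc1` the formal charges are a plus on N2 and a minus on O8. No bond of the phenyl group forms or breaks. The drawing leaves open how high the path stands and in what sequence these bonds change; those matters belong to the calculation, and they are taken in turn along the path from the reactant end.

For the numbers that enter from here on, energies are given in electronic energy at B3LYP-D3(BJ)/def2-SVP in the gas phase and a barrier is counted from the complex of the two partners, unless something else is named. Throughout, the charges are IAO charges and the bond orders are of Wiberg's kind, in the IAO basis.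

The three bonds to look at are N2-O8, O8-O9 and O8-C5: at 2% of the stretch of the path in which the bonds change, the electronic energy at B3LYP-D3(BJ)/def2-SVP in the gas phase is 6.8 kcal/mol above the complex of the two partners, with N2-O8 at 2.22 Å (bond order 0.09), O8-O9 at 1.56 Å (0.87), O8-C5 at 1.37 Å (0.96).

How high is the barrier for the passage of O8 from C5 and O9 to N2? In the calculation the climb comes out as a 16.0 kcal/mol barrier at B3LYP-D3(BJ)/def2-SVP in the gas phase, in electronic energy, above the complex of the two partners. Beside it stands a 25.2 kcal/mol barrier at ωB97M-V/def2-TZVP//B3LYP-D3(BJ)/def2-SVP in the gas phase, in electronic energy, above the complex of the two partners.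

Where, on the way from the reactant end to the product end, does the transition state for this passage of O8 lie? At the transition state the three forming and breaking bonds stand, on average, at 38% of their change in bond order; under 40% counts as early and over 60% as late, so it is early; the per cent of the stretch measures something else, the place on the way.

Do O8-O9 and O8-C5 change together or one after the other? Along the path O8-O9 changes before O8-C5. Bond by bond, N2-O8 is half changed at 45% of the stretch of the path in which the bonds change, O8-O9 is half changed at 35% of that stretch and O8-C5 is half changed at 60% of that stretch. The path runs in one stage.

How does O8-C5 stand at the transition state beside the other two bonds? At the transition state, N2-O8 is further along than O8-C5, and at the transition state, O8-C5 is less advanced than O8-O9.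

The same bonds, N2-O8, O8-O9 and O8-C5, are the ones to look at again: at 73% of the stretch of the path in which the bonds change, the electronic energy at B3LYP-D3(BJ)/def2-SVP in the gas phase is 13.4 kcal/mol below the complex of the two partners, with N2-O8 at 1.33 Å (bond order 1.15), O8-O9 at 2.35 Å (0.08), O8-C5 at 1.84 Å (0.28).

The path goes on beyond the point at 73% of that stretch: the energy there is still 18.9 kcal/mol above the minimum at the product end of the path. The calculation gives a reaction energy of -32.3 kcal/mol at B3LYP-D3(BJ)/def2-SVP in the gas phase, in electronic energy, between the minima at the two ends of the path.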